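How high is the barrier when a ruthenium catalyst passes hydrogen to a ketone? That is the question for this note, and the drawing is the place to start. `COc1ccc(C2CC[C:5](=[O:4])CC2)cc1OC1CCCC1.[RuH:1]<-1<-2<-3<-4<-56(<-[NH:6](CC[O]6)C)<-[cH]6[c]1([cH]2[c]3(C)[cH]4[c]56C)C>>COc1ccc([C@H]2CC[C@@H:5]([OH:4])CC2)cc1OC1CCCC1.[Ru:1]<-1<-2<-3<-4<-56(<-[c]7(C)[cH]1[c]5([cH]4[c]3(C)[cH]72)C)[O]CC[N:6]6C`. What happens here is the reduction of a carbonyl group by a ruthenium hydride and the amine bound beside it. An arrow shows a ligand atom that lends electrons to the metal, and arrows from neighbouring carbons stand for one side-on hold. Both energies and geometries were computed with a neural network potential named OrbMol v2.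

The substrate is a cyclohexanone with its carbonyl at C5 and O4, and at the far end of the ring hangs an aryl group carrying methoxy and cyclopentyloxy groups. Keep an eye on the carbonyl and on the hydrogens at the metal end; the rest of the substrate stays unchanged in the drawing. At the start Ru1 carries mesitylene and an amino alkoxide. The alkoxide oxygen and the amine nitrogen N6 both sit on the metal, forming a five-membered ring. N6 also carries a methyl group and H6, and Ru1 carries H1 as its hydride. In the drawing C5-H1 and O4-H6 form while Ru1-H1 and N6-H6 break.

The drawing leaves several things open. Does H1 reach C5 on its own, with H6 following later, or do the pair travel at the same time? How far along is each hydrogen at the top? Do the partners stay together? Does the step end uphill or downhill, and by how much?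

At the start and at the end the two drawn molecules form one complex. No bond lengths are given for the start and the end, as too few were checked. The hydride comes first. C5-H1 reads 1.21 Å at the top, and Ru1-H1 reads 1.93 Å at the top. The proton comes next. N6-H6 reads 1.15 Å at the top, and O4-H6 reads 1.35 Å at the top. The hydride still bridges metal and carbon at the saddle point, nearer to carbon, while the proton is on the move. The remaining geometry completes the picture. O4-C5 is 1.34 Å at the top, and at the top Ru1-N6 reads 2.11 Å. The angle Ru1-H1-C5 measures 154° at the top, and the angle N6-H6-O4 is 172° at the top. At the finish the ketone has become a secondary alcohol, Ru1 keeps its arene and its chelate, and N6 holds its methyl group, its carbon chain and the metal. A stop on the way, at an ion pair in which only the hydride has moved, is not ruled out by this method, and it would mean a second saddle point.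

OrbMol v2 aims to copy ωB97M-V/def2-TZVPD; a small network trained at that level on similar steps corrected its electronic energies. Zero-point energy is not part of the electronic energies, while a hydrogen moves in this step. Barriers count from the starting form, in gas-phase electronic energy. This step carries a barrier that comes to 15.3 kcal/mol. The barrier is counted from a single conformer and arrangement of the partners, and a lower one is not ruled out. The step ends 3.2 kcal/mol above its start, which leaves a barrier of 12.1 kcal/mol for the way back. The remaining steps of the cycle were not calculated.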